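Which bonds change in `CC(C)/[CH:6]=[CH:9]/[O:4][CH2:1]/[CH:7]=[CH:2]/C>>CC(C)[C@@H:6]([C@@H:2](C)[CH:7]=[CH2:1])[CH:9]=[O:4]`, and how high is the barrier?

Start with the groups on the left-hand structure. C6 carries an isopropyl group and is double-bonded to C9. C9 holds one hydrogen and is joined to O4, so C6 and C9 make up a vinyl unit on the ether oxygen. On the other side of O4 stands C1, a methylene group. C1 is joined to C7, C7 is double-bonded to C2, and C2 carries a methyl group, so C1, C7 and C2 make up an allyl unit. Both double bonds are drawn trans. The molecule is an allyl vinyl ether, and each end of its chain, C6 and C2, bears one alkyl group.

Now walk along that chain: C6, C9, O4, C1, C7, C2. Hold it against the right-hand structure. There, C6 and C2 are bonded to each other, so C6-C2 forms, joining the two carbons that carry the alkyl groups. O4 is no longer attached to C1: O4-C1 breaks. C9-O4 rises to a double bond, and C9 is now an aldehyde carbon. C6-C9 drops to a single bond. At the other end of the chain, C1-C7 rises to a double bond and C7-C2 drops to a single bond, and C1 and C7 are now a vinyl group on C2.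

One bond forms, one breaks, and each double bond shifts by one position along the chain: this is a Claisen rearrangement. C6 now carries the isopropyl group, the aldehyde group, C2 and a hydrogen. C2 carries the methyl group, the vinyl group, C6 and a hydrogen. Both are stereocentres, each drawn with a defined configuration. All of this happens in the same step. At the saddle point the six reacting atoms form a ring, and that ring has the shape of a boat.

No structure was relaxed in a solvent: each number there rests on single points at the gas-phase geometries and is set against the gas phase; energies are electronic, at B3LYP-D3(BJ)/def2-SVP, the barrier counted from the minimum at the reactant end of the path; 0.5 kcal/mol or less counts as about the same. For this step the calculation gives a barrier of 30.7 kcal/mol in the gas phase. In the conductor-like model acetonitrile lowers the barrier by 2.0 kcal/mol and toluene lowers it by 1.1 kcal/mol. In SMD acetonitrile lowers the barrier by 1.2 kcal/mol and toluene lowers it by 0.4 kcal/mol: the second counts as about the same as in the gas phase. Between the conductor-like model and SMD the barrier differs most for acetonitrile: by 0.8 kcal/mol, SMD's being the higher. The charges are IAO charges. The labelled atoms are C6, C9, O4, C1, C7 and C2 as drawn: at them C6-C2 forms, O4-C1 breaks, C9-O4 rises to a double bond, C1-C7 rises to a double bond, C6-C9 drops to a single bond and C7-C2 drops to a single bond. The labelled atoms bear 0.20 e more charge, whatever its sign, at the transition state than at the reactant end of the path. In every 100 steps computed alike whose labelled atoms bear over 0.10 e more charge, signs aside, at the transition state, acetonitrile in the conductor-like model lowers the barrier in 64, raises it in 16 and leaves it about the same in 20: this step belongs to the 64 with the lower barrier; in SMD acetonitrile lowers this step's barrier.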